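I begin with what the forecaster could see. It had the structures, the bonds that change, the level, the medium and the question. Every number of the calculation stayed hidden from it. Here is the step as it saw it: `CO[C:1](=O)[CH-:2][N+:5](C)(C)[CH2:3][C:7](C)=[CH2:9]>>CO[C:1](=O)[C@H:2]([CH2:9][C:7](C)=[CH2:3])[N:5](C)C`.

I read the left side atom by atom. C1 is the ester carbon. C2 is joined to C1 and to N5, and it bears the negative charge. N5 bears the positive charge and two methyl groups. N5 is also joined to C3, C3 is joined to C7, and C7 holds a methyl group and a double bond to C9. Now the right side. C9 is joined to C2. N5 stays on C2, keeps its two methyl groups and stands as a neutral amine nitrogen. So C9-C2 forms and C3-N5 breaks. C9-C7 drops to a single bond, and C7-C3 rises to a double bond. Both formal charges are gone from the drawing.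

As drawn, from left to right, this step is a [2,3]-sigmatropic rearrangement of an allylic sulfonium or ammonium ylide.

Here is what the forecaster reasoned. The forecaster reasoned that the ester group would spread the negative charge of the ylide. It argued that this would make the reactant more stable and raise the barrier somewhat. The forecaster thought that neutralising the two charges would give a large driving force. It judged that the stabilised nucleophile and that driving force would have to be weighed against each other to place the barrier. The forecaster reasoned that a strongly exergonic step should have a transition state resembling the reactant. C3-N5 should then be stretched from its normal length, and C9-C2 should still be long. It concluded that the transition state would be early.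

I take the lengths now, one bond at a time. The bond to nitrogen is my first stop. I begin with C3-N5 at 1.56 Å at the reactant end of the path. The calculation then has C3-N5 at 2.01 Å at the transition state. The forecast of 2.20 Å for C3-N5 is 0.19 Å longer than the calculated value.

The new carbon-carbon bond is my next stop. It finishes with C9-C2 at 1.54 Å at the product end of the path. Going back along the path, I find C9-C2 at 2.89 Å at the transition state. The forecast of 2.35 Å for C9-C2 is 0.54 Å shorter than the calculated value.

I want a second measure now. Here it is: by bond order is meant the Wiberg bond order in the IAO basis, by charge the IAO charge, at B3LYP-D3(BJ)/def2-SVP. How far has each bond come? The bond to nitrogen keeps a C3-N5 bond order of 0.46 at the transition state, and the new bond shows a C9-C2 bond order of 0.13. C3-N5 has made 47% of its change in bond order. C9-C2 has made 12% of its change in bond order. The two forming and breaking bonds have made 29% of their change in bond order on average. The blind forecast that the transition state would be early holds: the saddle point is early.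

I move on to the sequence. Along the path C9-C2 lags behind C3-N5. One more measure of the pair is a synchronicity of 0.40 at the transition state. The path runs in two stages through a single transition state, with no minimum between them.

The three carbons of the allyl unit come next. They show a C7-C3 bond order of 1.24 at the transition state and a C9-C7 bond order of 1.69. Then I look at the two charged centres of the drawing. The ylide carbon carries a charge of -0.41 e on C2 at the reactant end of the path, and next comes a charge of -0.28 e on C2 at the transition state. The nitrogen carries a charge of 0.10 e on N5 at the reactant end of the path, and next comes a charge of 0.02 e on N5 at the transition state.

That leaves the energies, and I fix the convention now: barriers are counted from the reactant at its lowest located minimum; unless something else is named they are given in free energy (low modes after Grimme, 1 M), in the gas phase, at ωB97M-V/def2-TZVP//B3LYP-D3(BJ)/def2-SVP. For the whole step I get a reaction energy of -38.0 kcal/mol in free energy (low modes after Grimme, 1 M) between the separate, relaxed molecules of the two sides at ωB97M-V/def2-TZVP//B3LYP-D3(BJ)/def2-SVP in the gas phase.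

I check a continuum medium on the saddle point next. Going from the gas phase to the SMD (solvation model based on density) continuum model of toluene at B3LYP-D3(BJ)/def2-SVP, in electronic energy, raises the barrier, counted from the reactant at its lowest located minimum, by 1.3 kcal/mol. Going from the gas phase to the SMD (solvation model based on density) continuum model of acetonitrile at B3LYP-D3(BJ)/def2-SVP, in electronic energy, raises the barrier, counted from the reactant at its lowest located minimum, by 2.9 kcal/mol.

How high is the pass itself? I go through the functionals one by one and finish on the reference. Keeping the structures of the saddle point and of the minima on both sides as B3LYP-D3(BJ)/def2-SVP gave them, the barrier in free energy (low modes after Grimme, 1 M) above the reactant at its lowest located minimum in the gas phase is 5.8 kcal/mol at B3LYP-D3(BJ)/def2-SVP, 5.6 kcal/mol at B3LYP-D3(BJ)/6-31G(d), 8.7 kcal/mol at PBE0-D3(BJ)/def2-SVP, 12.1 kcal/mol at ωB97X-D/def2-TZVP and 13.9 kcal/mol at ωB97M-V/def2-TZVP. The blind forecast of 17.0 kcal/mol for the barrier in free energy (low modes after Grimme, 1 M) above the reactant at its lowest located minimum at ωB97M-V/def2-TZVP//B3LYP-D3(BJ)/def2-SVP in the gas phase lies 3.1 kcal/mol over the calculated value.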